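Look at the groups on the reacting atoms in this reaction: `C/[N:7]=[C:4](C1CC1)/[CH:2]=[C:9](/C)[O:1][C:6](C)=O>>C[N:7](/[C:4](C1CC1)=[CH:2]\[C:9](C)=[O:1])[C:6](C)=O`.

The step drawn here, read from left to right, is a 1,5-shift of an acyl group from oxygen to nitrogen.

What do you have on the left? Five atoms form an open chain, joined in the order N7, C4, C2, C9, O1. N7 bears a methyl group and stands in a double bond to C4, and this end of the chain is an imine. C4 carries a cyclopropyl group. That group is a ring of three carbons, and none of its bonds stands among those that change. C2 carries one hydrogen and stands in a double bond to C9. C9 carries a methyl group and O1. And O1? It is the single-bonded oxygen of an ester, bound to C6. C6 is the carbonyl carbon of the acetyl group, and it bears a methyl group and the carbonyl oxygen.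

Which bonds change? N7-C6 forms and O1-C6 breaks, and these are the two bonds that are made or lost outright. The acetyl group leaves O1 and stands on N7. Along the chain, the other bonds change their order. C4-C2 rises to a double bond, and C9-O1 rises to a double bond. N7-C4 drops to a single bond, and C2-C9 drops to a single bond.

What is new on the right? N7 is now an amide nitrogen, bearing the methyl group, the acetyl group and C4. O1 is now a ketone oxygen on C9.

Barriers from the reactant at its lowest located minimum, in electronic energy, in the gas phase, on geometries optimised at B3LYP-D3(BJ)/def2-SVP.

The barrier of this step: 5.2 kcal/mol at B3LYP/def2-SVP; 4.9 kcal/mol at B3LYP-D3(BJ)/def2-SVP; the move, -0.3 kcal/mol.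

For that change the class's median is -1.8 kcal/mol over 64 steps computed alike; eight of ten lie between -4.8 kcal/mol and -0.6 kcal/mol; this step lies over the upper end of that span.

In eight of ten or more of these steps the class's median, added to the barrier at B3LYP/def2-SVP, gave the barrier at B3LYP-D3(BJ)/def2-SVP to within 3.0 kcal/mol: on a next step of the class computed alike allow for that much.

Tried on this step: 3.4 kcal/mol expected, 4.9 kcal/mol found at B3LYP-D3(BJ)/def2-SVP: off by 1.5 kcal/mol, inside the allowance.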